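Look at the board with me: `O=[c:6]1[o:7][n:2][c:3]([CH2:5]C2CCCC2)[o:9]1>>O=[C:6]=[O:7].C1CCC([CH2:5][N:2]=[C:3]=[O:9])C1`. Start with what sits on the reacting atoms of `O=[c:6]1[o:7][n:2][c:3]([CH2:5]C2CCCC2)[o:9]1`. What does C3 carry? It carries C5, a methylene group, and that carbon bears two hydrogens and a cyclopentane ring. What does C6 carry? It carries a carbonyl oxygen outside the ring, and its other two neighbours are O7 and O9. And N2? It has no substituent: its two neighbours are O7 and C3, both ring atoms. O7 and O9 bear nothing either, each of them linking two ring neighbours. So the one carbon substituent on the ring stands on C3, and C5 is the atom next to the ring.

The step drawn here, read from left to right, is a loss of carbon dioxide from a dioxazolone to an isocyanate (the Lossen type).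

Now walk through it bond by bond. The drawn reactant has a five-membered ring, and going round it you meet C6, O7, N2, C3 and O9. Which bonds break? Three of them: N2-O7, C6-O9 and C5-C3. Which bond forms? One: C5-N2. Follow C5 with your finger: it is bound to C3 on the left of the arrow and to N2 on the right, and it keeps its two hydrogens and the cyclopentane ring throughout. What becomes of C6? It keeps O7 and its carbonyl oxygen, and it leaves as `O=[C:6]=[O:7]`. In that molecule O7-C6 rises to a double bond. What becomes of C3? It stays with N2 and O9, and C3-O9 rises to a double bond in `[O:9]=[C:3]=[N:2][CH2:5]C1CCCC1`. One molecule goes in and two come out, and the bonds of the cyclopentane ring stay as drawn. So you have four bonds to watch that form or break, all in the same step: C5-N2, C5-C3, N2-O7 and C6-O9. How far have those four come when the path crosses its saddle point, and where does this step stand among its like?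

How far a bond has come means the share that it has made of its change in Wiberg bond order between the path's two ends; energies are electronic, at B3LYP-D3(BJ)/def2-SVP, in the gas phase, counted from the minimum at the reactant end of the path. 38.3 kcal/mol up to the saddle point, -43.9 kcal/mol from end to end of the path. The saddle point in numbers: C5-N2 2.21 Å (bond order 0.15), C5-C3 1.57 Å (bond order 0.82), N2-O7 1.94 Å (bond order 0.34) and C6-O9 2.18 Å (bond order 0.18). There the four forming and breaking bonds have come 45% of their way on the mean; in its class, 239 steps computed alike, the median is 45% and eight of ten lie between 44% and 46%: this step lies at that median. These steps split at their median reaction energy, -46.1 kcal/mol: the more downhill half has its saddle points at a median of 45%, the other half at 45%: within a point of each other: in this class the two halves do not part; this step is of the less downhill half. Three classes computed alike, in the order of their median reaction energies, each with that median and with the median of how far the bonds have come at its saddle points: this step's own class, 239 steps: -46.1 kcal/mol, 45%; 176 steps of the kind a 6 pi electrocyclic ring closure: -22.7 kcal/mol, 40%; 135 steps of the kind a 1,3-borotropic shift of an allylboron compound: +4.5 kcal/mol, 54%. On a next step of this step's class allow for one point to either side of the class's median: eight of ten or more of its steps lie within that.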